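The groups at the reacting atoms can be read off the structures: `C=CC[N+:7](=[CH2:2])[O-:9].C/[CH:8]=[CH:3]/C>>C=CC[N:7]1[CH2:2][C@@H:8](C)[C@H:3](C)[O:9]1`. The step drawn here, read from left to right, is a 1,3-dipolar cycloaddition of a nitrone to an alkene. In the nitrone `C=CC[N+:7](=[CH2:2])[O-:9]`, C2 is a methylene end with two hydrogens, doubly bonded to N7. N7 carries the formal positive charge and an allyl group, and O9, its single-bonded neighbour, carries the formal negative charge. The alkene `C/[CH:8]=[CH:3]/C` is drawn with trans geometry: C8 and C3 are joined by the double bond, and each bears one methyl group and one hydrogen. The new C2-C8 bond forms between the methylene end and one alkene carbon, and the new O9-C3 bond forms between the oxygen and the other alkene carbon. C2-N7 drops to a single bond, and C8-C3 drops to a single bond. In the product `C=CC[N:7]1[CH2:2][C@@H:8](C)[C@H:3](C)[O:9]1`, N7, C2, C8, C3 and O9 make up a five-membered ring, N7 and O9 are formally uncharged, and C8 and C3 are stereocentres. Every barrier is taken from the separated molecules; every structure stays as optimised in the gas phase; a solvent model changes the energy alone; the barriers told here are electronic energies, all at B3LYP-D3(BJ)/def2-SVP. This step's barrier stands at 9.6 kcal/mol in the gas phase and at 12.4 kcal/mol in a conductor-like polarizable continuum model of acetonitrile, and the shift is +2.8 kcal/mol. Across the 489 steps counted in this class, this change of medium moves the barrier by +3.0 kcal/mol in the median; +1.6 kcal/mol to +4.4 kcal/mol covers eight of ten steps; this step belongs to those counted and lies within that span. As for a further step of this class, the barrier in the conductor-like model of acetonitrile is estimated as the one in the gas phase plus 3.0 kcal/mol, the margin being 1.4 kcal/mol (so far does the span reach from its median); the margin takes up the spread of the shift: how near a continuum model comes to a real solvent is another matter. Taking this step as the case, 9.6 kcal/mol plus 3.0 kcal/mol is 12.6 kcal/mol; the calculation in the conductor-like model of acetonitrile gives 12.4 kcal/mol; the gap, 0.2 kcal/mol, lies inside the margin; with nothing added the gap would be 2.8 kcal/mol.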